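Let us put the step on the board, with the substrate and the methyl radical on the left: `N1([c:5]2[cH:1][c:2]3c(CC[C@@](CC/C=C(/CCC=C(C)C)C)(O3)C)c(c2)O)CCCC1.[CH3:3]>>[C:2]12[C@H:1]([CH3:3])[C:5](N3CCCC3)=CC(=C2CC[C@@](O1)(C)CC/C=C(/CCC=C(C)C)C)O`

The forecaster's opening thought was that C1 would go from planar to tetrahedral. What happens here is an addition of a small carbon radical to a ring carbon of a six-membered aromatic ring.

We look at the drawing together. C1 carries a hydrogen and sits between C5, which bears the pyrrolidine nitrogen, and C2, which bears the ring oxygen. The new bond C1-C3 forms at that carbon, and in the drawn product C1-C2 and C5-C1 are single bonds.

Now we follow the forecaster's reasoning. It reasoned that the unpaired electron would spread over the remaining ring positions, C2 and C5 among them. The forecaster thought the main cost would be the partial loss of aromatic character, offset by the new carbon-carbon sigma bond. An exothermic step should mean an early transition state with a long forming bond.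

For the height, the forecaster reasoned from the parent addition to benzene. It reasoned that this ring would be very electron rich and that spin on the carbons bearing nitrogen and oxygen would stabilise the radical somewhat. The forecaster thought polar assistance would be small, since the methyl radical would be only weakly nucleophilic. It expected spin stabilisation and dispersion attraction in this large molecule to bring the barrier down, and it judged the flanking groups a mild hindrance to so small an attacker. The forecaster concluded that the barrier should lie a little below that of benzene. It expected the forming C1-C3 distance to be typical of an early radical addition to an arene.

Now we turn to the calculation. The origin of both energies and geometries is the neural network potential OrbMol v2. Counting starts at the separate molecules, with gas-phase electronic energy.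

We begin with the energy of the whole step, which carries a -17.3 kcal/mol reaction energy, between the isolated, relaxed molecules of both sides. How high is the barrier? The calculation yields a barrier of 6.1 kcal/mol. The blind guess of 7.0 kcal/mol for the barrier ended up 0.9 kcal/mol too high. One initial conformer stands behind the barrier.

On to the geometry, and the ring bonds at C1 come up next. The computed structures give a C1-C2 length of 1.39 Å at the reactant end of the path and a C5-C1 distance of 1.40 Å at the reactant end. Then we write down a C1-C2 distance of 1.41 Å in the transition structure and a C5-C1 distance of 1.42 Å at the transition state. Beside those we add a C1-C2 distance of 1.50 Å at the product end of the path and a C5-C1 distance of 1.51 Å at the end of the path.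

For the new bond we have C1-C3 measuring 1.54 Å at the product end. Turning to the saddle point, we find C1-C3 measuring 2.17 Å at the transition state. The forecast of 2.30 Å for C1-C3 proved 0.13 Å too long. The potential mimics ωB97M-V/def2-TZVPD. To match DFT on similar steps, the energy of the separated reactants was raised by four tenths of a kcal/mol.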